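`C[C:11](O)=[O:9].[NH2:3][CH-:8][NH+:10]=[CH2:6]`

Two bonds have to be made here and two have to be given up. O9-H3 forms and C11-H10 forms; H3-N3 breaks and H10-N10 breaks. The partners are acetic acid, `C[C:11](O)=[O:9]`, and a small chain of nitrogen and carbon atoms, `[NH2:3][CH-:8][NH+:10]=[CH2:6]`. As drawn, that chain carries a formal negative charge on C8 and a formal positive charge on N10. Each of its two nitrogen atoms holds one of the hydrogens that is going to move: H3 sits on N3, H10 sits on N10.

On the acid side, the receiving atoms are neighbours. O9 is the carbonyl oxygen and C11 is the carbonyl carbon, so both hydrogens end up on the same double bond, one at each end of it. C11-O9 drops to a single bond, and the acid leaves as the diol `CC(O)O`. The chain, stripped of two hydrogens, leaves as `[H]/[N:3]=[CH:8]/[N:10]=[CH2:6]`, without formal charges, and C8-N3 rises to a double bond. Written out with all labels, the step is `C[C:11](O)=[O:9].[NH2:3][CH-:8][NH+:10]=[CH2:6]>>[H]/[N:3]=[CH:8]/[N:10]=[CH2:6].C[CH:11](O)[OH:9]`.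

That leaves several things open for a chemist who only has the drawings. Do the two hydrogens cross in a single event, or is there a stop on the way? How do the four bonds stand relative to each other at the top of the hill? Where on the path is that top, and how high is it?

Some conventions are needed for what comes next: the charges are IAO charges and the bond orders are of Wiberg's kind, in the IAO basis, and energies are given in electronic energy at B3LYP-D3(BJ)/def2-SVP in the gas phase, unless something else is named, and a barrier is counted from the complex of the two partners.

As for the shape of the path, the path runs in one stage. The thing to look at near the reactant end is how the two hydrogens stand between their nitrogen atoms and the carbonyl group. In the calculation, 25% into the stretch of the path in which the bonds change, the electronic energy at B3LYP-D3(BJ)/def2-SVP in the gas phase stands at 29.6 kcal/mol above the complex of the two partners; O9-H3 is 1.56 Å long (bond order 0.13), C11-H10 is 1.84 Å long (0.07), H3-N3 is 1.03 Å long (0.77), H10-N10 is 1.06 Å long (0.78).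

Next comes the top itself, and the transition state lies at 45% of the stretch of the path in which the bonds change. Looking at the bonds there, judged by how far the bond changes have come, the transition state is central. The two hydrogens can be compared at that point. On the side of the new bonds, at the transition state, C11-H10 is further along than O9-H3. On the side of the old bonds, at the transition state, H10-N10 is further along than H3-N3. For the hydrogen H3 on its own, at the transition state, H3-N3 and O9-H3 are about equally far along.

How high is the hill? The path's own top corresponds to a barrier in electronic energy above the complex of the two partners at B3LYP-D3(BJ)/def2-SVP in the gas phase that comes to 41.2 kcal/mol. A second energy on the same geometries yields a barrier in electronic energy above the complex of the two partners at ωB97M-V/def2-TZVP//B3LYP-D3(BJ)/def2-SVP in the gas phase that comes to 47.2 kcal/mol.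

What remains is the product end, where the question is where both hydrogens have settled and what contact they keep with N3 and N10. At that end, 99% into the stretch of the path in which the bonds change, the electronic energy at B3LYP-D3(BJ)/def2-SVP in the gas phase stands at 14.5 kcal/mol above the complex of the two partners; O9-H3 is 0.99 Å long (bond order 0.74), C11-H10 is 1.10 Å long (0.86), H3-N3 is 1.75 Å long (0.14), H10-N10 is 1.81 Å long (0.06).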